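Question: for the rearrangement `C[CH:2]([O:3]O)[CH:4](O)[CH3:6]>>C[CH:2]([CH3:6])[CH:4](O)[O:3]O`, what does a reader of the bare structures foresee for the barrier, for the two bonds to the migrating methyl carbon and for the position of the saddle point, and what does the calculation return on each item?

The forecaster thought at once of a double shift across the bond between C2 and C4, which stays in place throughout. As drawn, the reactant `[CH3:6][CH:4](O)[CH:2](C)[O:3]O` carries the hydroperoxy group on C2 through O3, and the hydroxyl group and the methyl carbon C6 on C4. In the product `C[CH:2]([CH3:6])[CH:4](O)[O:3]O` the two groups have changed places. C2-C6 forms and C4-O3 forms, while C4-C6 breaks and C2-O3 breaks. No bond to hydrogen changes, and the reacting atoms C2, O3, C4 and C6 make up a ring of four atoms at the transition state.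

The forecaster reasoned that the molecule stays closed-shell, so that C6 would have to bridge C2 and C4 while O3 bridges the same two carbons with a lone pair. It reasoned that such an exchange of two groups across a saturated carbon-carbon bond should be thermally disfavoured, and it expected a barrier above those of bond rotations or hydrogen shifts. The forecaster judged the two ends of the path to be close in energy, so the saddle point should sit near the midpoint. The methyl carbon was expected to stand about equally distant from C2 and C4, and the forming bond was guessed a shade longer than the breaking one. The forecaster argued that the migrating methyl would not yet have committed itself to its new carbon. It thought that the methyl part of the exchange would control the energy.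

Now the calculation, geometry before energy. The bond that C6 gives up starts as C4-C6 measuring 1.52 Å at the reactant end of the path, and the optimised saddle point has C4-C6 measuring 2.05 Å at the transition state. The forecast of 2.00 Å for C4-C6 was 0.05 Å too short, which counts as a hit. The bond that C6 makes appears there as C2-C6 measuring 2.06 Å, on its way to C2-C6 measuring 1.53 Å at the product end of the path. On this second distance, the blind forecast of 2.05 Å for C2-C6 at the transition state was 0.01 Å too short, which counts as a hit. The oxygen side of the four-atom ring shows C2-O3 measuring 2.23 Å and C4-O3 measuring 2.42 Å.

How high does this structure lie? A convention is needed for that: barriers are counted from the minimum at the reactant end of the path; unless something else is named they are given in electronic energy, in the gas phase, at ωB97M-V/def2-TZVP//B3LYP-D3(BJ)/def2-SVP. Between the two minima the computation returns a reaction energy of -3.1 kcal/mol in electronic energy between the minima at the two ends of the path at ωB97M-V/def2-TZVP//B3LYP-D3(BJ)/def2-SVP in the gas phase. The climb to the saddle point comes out as an 86.7 kcal/mol barrier in electronic energy above the minimum at the reactant end of the path at ωB97M-V/def2-TZVP//B3LYP-D3(BJ)/def2-SVP in the gas phase. In short, the blind forecast of 60.0 kcal/mol for the barrier in electronic energy above the minimum at the reactant end of the path at ωB97M-V/def2-TZVP//B3LYP-D3(BJ)/def2-SVP in the gas phase was 26.7 kcal/mol too low.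

How far have the four bonds come at that point? For the bookkeeping, the bond orders are of Wiberg's kind, in the IAO basis and the charges are IAO charges, at B3LYP-D3(BJ)/def2-SVP. On the carbon side, C4-C6 stands at 62% of its change in bond order at the transition state, and C2-C6 stands at 40% of its change in bond order. On the oxygen side, C2-O3 stands at 80% of its change in bond order, and C4-O3 stands at 6% of its change in bond order. Over the whole set, on average the four forming and breaking bonds stand at 47% of their change in bond order. As to where the saddle point lies on the path, the blind forecast that the transition state would be central holds: the saddle point is central.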